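The forecaster thought of the acetyl group at once on seeing the two structures. The step is this: `C/[N:4]=[C:3](\c1cc(F)cc(F)c1)[O:8][C:7](C)=O>>C[N:4]([C:3](c1cc(F)cc(F)c1)=[O:8])[C:7](C)=O`.

The step drawn here, read from left to right, is a Mumm rearrangement.

What can be read off the drawing? In the reactant, C7 of the acetyl group is bonded to O8, and C3 carries a double bond to N4. N4 bears a methyl group, and C3 bears a difluorophenyl ring. In the product, C7 is bonded to N4, and O8 is doubly bonded to C3. So N4-C7 forms and O8-C7 breaks, while C3-O8 rises to a double bond and C3-N4 drops to a single bond.

How would these changes be arranged along the path? The forecaster reasoned that C7 would move in one concerted shift because the same carbon would be losing O8 and gaining N4. It also thought that the short distance between the two ends would matter. It pictured C7 as partly tetrahedral inside a tight cyclic arrangement.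

Where should the transition state stand? The forecaster expected the product to be much more stable than the reactant because both carbonyl groups would then share N4. It reasoned that this driving force should favour a new bond still long and an old bond only moderately stretched. It expected the methyl group and the difluorophenyl group to cause no large shift. The forecaster concluded that the transition state should be central because so tight a shift would need both partial bonds well engaged.

How high should the barrier be, and how long the two partial bonds? The forecaster reasoned that a shift with no proton shuttle should pay for that tightness in its barrier despite the favourable driving force. It guessed one length for N4-C7 and one for O8-C7, both elongated beyond normal single bonds.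

Now the calculation takes up the same questions. Unless something else is named, an energy here is a free energy (low modes after Grimme, 1 M) at ωB97M-V/def2-TZVP on geometries from B3LYP-D3(BJ)/def2-SVP in the gas phase, and a barrier is counted from the minimum at the reactant end of the path.

In the calculation, the shift of C7 from O8 to N4 costs a barrier of 16.7 kcal/mol in free energy (low modes after Grimme, 1 M) above the minimum at the reactant end of the path at ωB97M-V/def2-TZVP//B3LYP-D3(BJ)/def2-SVP in the gas phase.

The blind forecast of 28.0 kcal/mol for the barrier in free energy (low modes after Grimme, 1 M) above the minimum at the reactant end of the path at ωB97M-V/def2-TZVP//B3LYP-D3(BJ)/def2-SVP in the gas phase lies 11.3 kcal/mol over the calculated value.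

The step as a whole comes to a reaction energy of -17.5 kcal/mol in free energy (low modes after Grimme, 1 M) between the minima at the two ends of the path at ωB97M-V/def2-TZVP//B3LYP-D3(BJ)/def2-SVP in the gas phase.

What does the saddle point look like? The optimised structure has a single imaginary frequency of 358i cm-1. For the bond to nitrogen, the path has N4-C7 measuring 1.42 Å at the product end of the path, and the saddle point has N4-C7 measuring 1.91 Å at the transition state.

The forecast of 1.90 Å for N4-C7 is 0.01 Å shorter than the calculated value and counts as a hit.

On the oxygen side of C7, the path has O8-C7 measuring 1.39 Å at the reactant end of the path, and the saddle point has O8-C7 measuring 1.75 Å at the transition state.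

The forecast of 1.82 Å for O8-C7 is 0.07 Å longer than the calculated value and counts as a hit.

How far have the bonds come at that point? By bond order is meant the Wiberg bond order in the IAO basis, by charge the IAO charge, at B3LYP-D3(BJ)/def2-SVP. The two bonds at C7 stand at an N4-C7 bond order of 0.41 at the transition state and an O8-C7 bond order of 0.49. The two bonds at C3 stand at a C3-O8 bond order of 1.27 and a C3-N4 bond order of 1.55.

N4-C7 has made 38% of its change in bond order, and O8-C7 has made 50% of its change in bond order. On average the two forming and breaking bonds stand at 44% of their change in bond order, and the calculation adds a synchronicity of 0.86 at the transition state. In the motion across the saddle point, of the stretching of the two forming and breaking bonds in the imaginary mode, N4-C7 makes up 45%.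

As for the place of this structure on the path, the blind forecast that the transition state would be central holds: the transition state is central.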